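`[Pd+:3](<-[OH:2][B-:4]1([c:5]2ccc(F)cc2)OCCO1)([c:6]1c(nn(c1-c1sc(SCC=C)nn1)C)CC)<-[P:1](C1CCCCC1)(C1CCCCC1)C1CCCCC1`

On both sides of the step, Pd3 holds C6 of a pyrazole ring that bears an ethyl group, a methyl group on nitrogen and a thiadiazole ring with an allyl sulfide chain, and P1 stays attached to Pd3. The step reads `[Pd+:3](<-[OH:2][B-:4]1([c:5]2ccc(F)cc2)OCCO1)([c:6]1c(nn(c1-c1sc(SCC=C)nn1)C)CC)<-[P:1](C1CCCCC1)(C1CCCCC1)C1CCCCC1>>[Pd:3]([c:6]1c(-c2sc(SCC=C)nn2)n(nc1CC)C)([c:5]1ccc(F)cc1)(<-[OH:2][B:4]1OCCO1)<-[P:1](C1CCCCC1)(C1CCCCC1)C1CCCCC1`. The origin of energies and structures is OrbMol v2, a neural network potential. P1 belongs to tricyclohexylphosphine. In the starting form, Pd3 carries a positive charge and B4 a negative one; B4 holds C5 of a fluorophenyl group, the hydroxy oxygen O2 and the ring oxygens of a glycol ring, while O2 donates to Pd3. The step is an aryl transfer from boron to palladium (a transmetalation). Pd3-C5 forms and C5-B4 breaks. In the final form, both charges are gone, Pd3 holds C6, C5, P1 and O2, and B4 keeps O2 and its intact glycol ring. The drawing leaves several questions open. Does C5 reach Pd3 before the transfer begins? Which groups lie opposite each other around Pd3? How far along is the break at boron when the path crests, and how does the oxygen link between B4 and Pd3 respond? What does the transfer cost in energy? C5 already touches Pd3 at the start, though the drawing shows no bond between the two. Pd3-C5 runs from 2.33 Å through 2.14 Å at the top of the barrier to 2.03 Å. Around Pd3, C5 faces P1 and O2 faces C6 at the top of the barrier. The angle C6-Pd3-O2 reads 171° at the top of the barrier, against 174° in the starting form and 168° in the final form. In the starting form C5-B4 is 1.64 Å, at the top of the barrier 1.98 Å. In the starting form B4-O2 is 1.57 Å, at the top of the barrier 1.47 Å, in the final form 1.39 Å. The sum of the three oxygen-boron-oxygen angles at B4 goes from 324° in the starting form to 341° at the top of the barrier and to 360° in the final form. The potential was fitted to ωB97M-V in def2-TZVPD. Pd3-O2 is 2.11 Å in the starting form and 2.16 Å at the top of the barrier. Pd3-P1 moves from 2.26 Å in the starting form to 2.32 Å at the top of the barrier and to 2.41 Å in the final form. Barriers count from the starting minimum, in gas-phase electronic energy. The path crosses a saddle point 10.2 kcal/mol above the start. The path started from a single initial conformer. The end lies 7.1 kcal/mol below the start, which leaves a barrier of 17.3 kcal/mol for the way back. This is a single step of the cycle, from a complex treated as formed.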